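`C=C=[C:4]=[CH:8][NH2:9]`

Student: How high is the barrier when H8 moves from C8 to C4 in `C=C=[C:4]=[CH:8][NH2:9]`, and what does the transition state look like?

Let us begin with what a forecaster thought who saw only the structures and no number. The forecaster thought of a shift of a hydrogen between two neighbouring carbons. It reasoned that the product would be a carbon with only two partners and a lone pair, supported by the nitrogen next to it. The forecaster judged that giving up a double bond of the carbon chain for such a carbon should cost a great deal of energy. It reasoned further that a hydrogen bridging two adjacent carbons would be bonded to neither of them properly, and that this passage should be costly in its own right. With both costs in mind the forecaster expected a very high barrier. The forecaster argued that so costly a step should have a late transition state. It pictured the hydrogen leaning toward C4, with the old bond to C8 expected to be stretched further than the new one remained open.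

Now the structures themselves, written with labels: `C=C=[C:4]=[CH:8][NH2:9]>>C=C=[CH:4][C-:8]=[NH2+:9]`. In the reactant H8 sits on C8, which also carries the amino nitrogen N9 and is joined to C4 by a double bond as drawn. In the product the former H8 sits on C4, and C8 is drawn with a negative formal charge beside a positively charged N9. C4-H8 forms and C8-H8 breaks. The three reacting atoms, H8, C4 and C8, make up a ring of three atoms at the transition state.

Start with the geometry. At the outset the optimised structure has a C8-H8 distance of 1.10 Å at the reactant end of the path, and the migration ends with a C4-H8 distance of 1.11 Å at the product end of the path. Between these two ends lies the saddle point, where the new bond shows a C4-H8 distance of 1.31 Å at the transition state. On this forming bond: the forecast of 1.30 Å for C4-H8 came out 0.01 Å too short, which counts as a hit. The bond that is being given up shows a C8-H8 distance of 1.36 Å. The forecast of 1.38 Å for C8-H8 came out 0.02 Å too long, which counts as a hit.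

Distances alone do not say how much bonding is left in each contact, and for that we turn to bond orders. A word on definitions: bond orders are Wiberg bond orders in the IAO basis and charges are IAO charges, at B3LYP-D3(BJ)/def2-SVP. The hydrogen at the saddle point has a bond order of 0.45 for C4-H8 at the transition state and a bond order of 0.41 for C8-H8. The heavy atoms take part as well, with a bond order of 1.36 for N9-C8 and a bond order of 1.45 for C8-C4. The charge on the moving hydrogen can be followed too: the calculation finds a charge of 0.15 e on H8 at the reactant end of the path and then a charge of 0.24 e on H8 at the transition state.

How far along is each of the two bonds to hydrogen? Expressed as progress, C4-H8 stands at 49% of its change in bond order, and C8-H8 stands at 58% of its change in bond order. On average the two forming and breaking bonds stand at 54% of their change in bond order. As to the course of the whole event, along the path the bonds change in one stage, and the bond changes show a synchronicity of 0.92 at the transition state. Regarding the place of the saddle point on the path, the blind forecast that the transition state would be late does not hold: the saddle point is central.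

That leaves your question about the height. The convention comes before any energy: unless something else is named, an energy here is an electronic energy at M06-2X/def2-TZVP on geometries from B3LYP-D3(BJ)/def2-SVP in the gas phase, and a barrier is counted from the minimum at the reactant end of the path. The two minima are linked by a reaction energy in electronic energy between the minima at the two ends of the path at M06-2X/def2-TZVP//B3LYP-D3(BJ)/def2-SVP in the gas phase that comes to 23.8 kcal/mol. For the climb to the saddle point the computation yields a barrier of 60.1 kcal/mol in electronic energy above the minimum at the reactant end of the path at M06-2X/def2-TZVP//B3LYP-D3(BJ)/def2-SVP in the gas phase. Set against that number, the blind forecast of 72.0 kcal/mol for the barrier in electronic energy above the minimum at the reactant end of the path at M06-2X/def2-TZVP//B3LYP-D3(BJ)/def2-SVP in the gas phase came out 11.9 kcal/mol too high.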